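`Fc1ccccc1[C@@H:6]1[CH2:8][C:3](c2ccccc2)=[N:5]1`

Question: for the step drawn here, which bonds change between which atoms, and what barrier does it have? Start with the groups at the reacting atoms. C6 is a ring carbon with one hydrogen and an aryl group, a phenyl ring that carries fluorine on the carbon next to its point of attachment. C6 is also a stereocentre as drawn. C3 carries an unsubstituted phenyl ring. C8 is a methylene carbon with two hydrogens, and it links C6 to C3. N5 is bonded to C3 by a double bond and to C6 by a single bond, and it bears nothing else. The step as drawn is `Fc1ccccc1[C@@H:6]1[CH2:8][C:3](c2ccccc2)=[N:5]1>>Fc1ccccc1/[CH:6]=[N:5]/[C:3](c1ccccc1)=[CH2:8]`. As drawn, from left to right, this step is a four-electron ring opening of a 1-azetine. The reactant, `Fc1ccccc1[C@@H:6]1[CH2:8][C:3](c2ccccc2)=[N:5]1`, is a four-membered ring of three carbons and one nitrogen. One bond breaks: C8-C6 is lost, and this opens the ring. C8-C3, a single bond in the reactant, rises to a double bond. N5-C6, also a single bond in the reactant, rises to a double bond. C3-N5 drops to a single bond. Every hydrogen stays on its carbon, and the two aryl groups stay on C6 and C3. The product, `[CH2:8]=[C:3](/[N:5]=[CH:6]/c1ccccc1F)c1ccccc1`, is an open chain that carries the two new double bonds on either side of N5. In it C8 is a terminal methylene end, and C6 has ceased to be a stereocentre, its new double bond to N5 being drawn with the E configuration. Gas phase, electronic energies, barriers from the reactant at its lowest located minimum; the geometries come from B3LYP-D3(BJ)/def2-SVP. This step's barrier reads 27.8 kcal/mol at B3LYP/def2-SVP and 27.8 kcal/mol at B3LYP-D3(BJ)/def2-SVP, a move by 0.0 kcal/mol. That move has a median of -0.3 kcal/mol in its class (328 steps computed alike) and runs from -1.3 kcal/mol to +0.3 kcal/mol in eight of ten: this step lies inside that span. The class's median move, -0.3 kcal/mol, is small: what counts on a next step of this class computed alike is the allowance: the barrier at B3LYP/def2-SVP with the median added came within 1.0 kcal/mol of the barrier at B3LYP-D3(BJ)/def2-SVP in eight of ten or more of these steps. On this step itself 27.8 kcal/mol with the median added gives 27.5 kcal/mol, 0.3 kcal/mol from the 27.8 kcal/mol at B3LYP-D3(BJ)/def2-SVP: within that allowance.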